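`CO[c:6]1[cH:5][cH:4]o[cH:7]1.C1CC1[CH:3]=[O:2]>>CO[C:6]1=[CH:5][C@H:4]2O[C@@H:7]1[O:2][C@@H:3]2C1CC1`

`CO[c:6]1[cH:5][cH:4]o[cH:7]1.C[CH:3]=[O:2]>>CO[C:6]1=[CH:5][C@H:4]2O[C@@H:7]1[O:2][C@@H:3]2C`

Read from left to right, both reactions drawn here are of one class: each is a hetero-Diels-Alder reaction of a diene with a heterodienophile.

One group separates the two reactions: C3 carries a cyclopropyl ring in the cyclopropyl member and a methyl group in the methyl member. The partner in both members is the same furan, whose ring runs from the ring oxygen through C4, C5, C6 and C7 back to that oxygen, with a methoxy group on C6. The other partner is an aldehyde: cyclopropanecarbaldehyde in the cyclopropyl member, acetaldehyde in the methyl member, each with its carbon-oxygen double bond between C3 and O2. Two new bonds form, C4-C3 and C7-O2, joining the two ends of the furan's carbon chain to the two atoms of the aldehyde group. No bond breaks outright. C4-C5, C6-C7 and C3-O2 each drops to a single bond, and C5-C6 rises to a double bond. The changed group sits directly on a reacting atom, C3, one end of the new C4-C3 bond. Each product is a bridged bicycle: a six-membered ring of C4, C5, C6, C7, O2 and C3, spanned between C4 and C7 by the furan oxygen, with the methoxy group on C6 and the cyclopropyl or methyl group on C3.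

The geometries come from the gas phase for both media; all barriers here are electronic energies from one level, B3LYP-D3(BJ)/def2-SVP; both members' barriers are counted from the separated molecules; at 1.0 kcal/mol or less a gap counts as too close to call.

The cyclopropyl member comes to a barrier of 26.9 kcal/mol in the gas phase, the methyl member to one of 24.2 kcal/mol: the methyl member has the lower one, by 2.7 kcal/mol.

For the cyclopropyl member the barrier in a conductor-like polarizable continuum model of acetonitrile is 27.0 kcal/mol, for the methyl member it is 24.9 kcal/mol: the two lie 2.1 kcal/mol apart, and the methyl member has the lower barrier.

The change from the gas phase to the conductor-like model of acetonitrile moves the cyclopropyl member's barrier by +0.1 kcal/mol and the methyl member's by +0.7 kcal/mol; the gap, the methyl member's barrier less the cyclopropyl member's, goes from -2.7 kcal/mol to -2.1 kcal/mol: a move of 0.6 kcal/mol.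

Taking the counted pairs of the class together, 501 pairs of 513 reactions, the same change of medium moves a barrier by 0.9 kcal/mol in the median and a pair's gap by 0.6 kcal/mol, sizes without sign; eight of ten gaps move by 1.3 kcal/mol or less; where the gap is called in the gas phase, in 350 pairs, the order holds in the conductor-like model of acetonitrile in 322, turns in none and is too close to call in 28; this pair is one of those counted.

Should a further pair of this class come up, the gap in the conductor-like model of acetonitrile is usually found within 1.3 kcal/mol of the gap in the gas phase; the barriers themselves move somewhat further: 0.9 kcal/mol in the median against 0.6 kcal/mol, less than twice as far; the 1.3 kcal/mol comes from the spread of the gaps' moves and holds nothing of the error of the continuum model.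

This pair's gap moves by 0.6 kcal/mol, within the 1.3 kcal/mol that eight of ten keep; the order of the two holds, with the methyl member the lower in the gas phase as in the conductor-like model of acetonitrile.

How often such an estimate holds was counted on some computed cases of the class; for further cases it may hold less often.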